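Question: how do the bonds change in `CC(C)/[CH:4]=[S+:2]/[O-:6].C[C:9](CC#N)=[CH2:5]>>CC(C)[C@@H:4]1[S:2][O:6][C@@:9](C)(CC#N)[CH2:5]1`, where does the transition state lie on the path, and how high is the barrier?

The bonds change in a ring of five atoms: C4, S2, O6, C9 and C5. The step drawn here, read from left to right, is a 1,3-dipolar cycloaddition of a sulfine (a thiocarbonyl oxide) to an alkene. This sulfine has two forms, and this step starts from the one with the larger group on carbon across from the oxygen; its barrier and reaction energy count from that form alone. Partner A is `CC(C)/[CH:4]=[S+:2]/[O-:6]`, which bears S2, C4 and O6, and partner B is `[CH2:5]=[C:9](C)CC#N`, which bears C5 and C9.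

In partner A, C4 is double-bonded to S2, S2 bears a formal positive charge, and O6 bears a formal negative charge. C4 also carries an isopropyl group and a hydrogen. In partner B, C5 is the methylene end of the double bond, and C9, the other end, carries a methyl group and a cyanomethyl group. Two bonds form to close the ring: C4-C5 joins the carbon of partner A to the methylene end, and O6-C9 joins the oxygen to the substituted alkene carbon. C4-S2 drops to a single bond, and C5-C9 drops to a single bond. In the product, S2 remains bonded to C4 and O6.

The open questions are how long the new bonds are at the transition state, how far each has come, and where on the path that point lies. The optimised structure has lengths of 2.17 Å for C4-C5 and 2.26 Å for O6-C9 at the transition state. The finished ring has C4-C5 at 1.53 Å at the product end of the path and O6-C9 at 1.44 Å.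

The charges are IAO charges and the bond orders are of Wiberg's kind, in the IAO basis, at B3LYP-D3(BJ)/def2-SVP. How far has each new bond come? C4-C5 stands at 40% of its change in bond order at the transition state, and O6-C9 stands at 27% of its change in bond order. The step has a synchronicity of 0.81 at the transition state. What of C4-S2, C5-C9 and S2-O6? The transition state has a C4-S2 bond order of 1.31 at the transition state, a C5-C9 bond order of 1.51 and an S2-O6 bond order of 1.14. Where does this point lie on the path? The transition state is early, and the path runs in one stage.

Which partner gives electrons? Partner B has given up 0.08 e of charge at the transition state, and partner A has taken up 0.08 e of charge at the transition state. For the energies that come next, unless something else is named, an energy here is a free energy (harmonic, 1 M) at ωB97M-V/def2-TZVP on geometries from B3LYP-D3(BJ)/def2-SVP in the gas phase and a barrier is counted from the separated molecules. Turning to the frontier orbitals, the gap from the HOMO of partner B to the LUMO of partner A at B3LYP-D3(BJ)/def2-SVP, 5.5 eV, is smaller than the gap from the HOMO of partner A to the LUMO of partner B at B3LYP-D3(BJ)/def2-SVP, 6.6 eV.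

What does it cost to bend each partner into shape? The electronic distortion energy of partner A at B3LYP-D3(BJ)/def2-SVP in the gas phase, 14.1 kcal/mol, is larger than that of partner B, 8.8 kcal/mol. Set against these costs is an electronic interaction energy of -19.1 kcal/mol between the two distorted partners at the transition state at B3LYP-D3(BJ)/def2-SVP in the gas phase.

How high is the barrier? The calculation gives a barrier that comes to 27.9 kcal/mol above the separated molecules, in free energy (harmonic, 1 M) at ωB97M-V/def2-TZVP//B3LYP-D3(BJ)/def2-SVP in the gas phase. Where does the step end? The ring closes with a -23.3 kcal/mol reaction energy between the separate, relaxed molecules of the two sides, in free energy (harmonic, 1 M) at ωB97M-V/def2-TZVP//B3LYP-D3(BJ)/def2-SVP in the gas phase.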